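Three bonds are at stake in `FC(F)[C:7](C(F)F)=[O+:1][O-:9].C1CC1C[OH:3]>>FC(F)[C:7](C(F)F)([O:1][OH:9])[O:3]CC1CC1`: C7-O3 and O9-H3 have to form, and O3-H3 has to break. The step drawn here, read from left to right, is an addition of the O-H bond of a single water or alcohol molecule across a carbonyl oxide, computed in the gas phase. Partner A is `[O-:9][O+:1]=[C:7](C(F)F)C(F)F`, which bears O1, C7 and O9, and partner B is `[OH:3]CC1CC1`, which bears O3 and H3. As drawn, C7-O1 drops to a single bond, and the formal charges on O1 and O9 are gone in the product. Which groups sit next to the reacting atoms? In partner A, C7 carries two difluoromethyl groups, O1 bears the formal positive charge and O9 the formal negative one. In partner B the hydroxyl group stands on a methylene group, and that methylene group stands on a three-membered ring.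

The drawing leaves several things open. Does the path pass through an intermediate between the attack of O3 on C7 and the arrival of the former H3 on O9? Where between the two ends does the saddle point lie? How high is the barrier, and where does the step end?

The path runs in one stage, and along the path O9-H3 and O3-H3 change together. How long are the bonds at the saddle point? The optimised structure has C7-O3 at 2.04 Å and O9-H3 at 1.63 Å and O3-H3 at 1.03 Å at the transition state. For scale, the two ends have O3-H3 measuring 0.98 Å at the reactant end of the path, C7-O3 measuring 1.40 Å at the product end of the path and O9-H3 measuring 0.98 Å. And the hydrogen itself: which oxygen holds it at the saddle point? O9-H3 at the transition state, 1.63 Å, is longer than O3-H3, 1.03 Å.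

Throughout, the charges are IAO charges and the bond orders are of Wiberg's kind, in the IAO basis, at B3LYP-D3(BJ)/def2-SVP. How far has each bond come in these terms? C7-O3 stands at 27% of its change in bond order at the transition state, O9-H3 stands at 16% of its change in bond order, and O3-H3 stands at 15% of its change in bond order. At the transition state, O9-H3 and O3-H3 are about equally far along. Compared directly, the bond order of O9-H3 at the transition state, 0.19, is smaller than that of C7-O3, 0.30. C7-O1, drawn double in partner A, shows a bond order of 1.43 for C7-O1 at the transition state. The three forming and breaking bonds have made 20% of their change in bond order on average. As to the position of the saddle point, this is an early transition state.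

Which partner gives electrons on the way to the saddle point? Partner A has taken up 0.13 e of charge at the transition state, and partner B has given up 0.13 e of charge at the transition state. Atom by atom, the two oxygens between which H3 moves start from a charge of -0.55 e on O3 at the reactant end of the path and a charge of -0.43 e on O9. The saddle point has a charge of -0.46 e on O3 at the transition state and a charge of -0.49 e on O9.

What remains is the energy of the step. The setting, unless another is named: electronic energy, ωB97M-V/def2-TZVP//B3LYP-D3(BJ)/def2-SVP, the gas phase, with a barrier measured from the complex of the two partners. The climb comes out as a 1.8 kcal/mol barrier above the complex of the two partners, in electronic energy at ωB97M-V/def2-TZVP//B3LYP-D3(BJ)/def2-SVP in the gas phase. Past the saddle point the step ends with a reaction energy that comes to -46.2 kcal/mol between the minima at the two ends of the path, in electronic energy at ωB97M-V/def2-TZVP//B3LYP-D3(BJ)/def2-SVP in the gas phase.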